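Start with the groups on the reacting atoms, as drawn in this reaction: `Fc1c(F)c(F)c([C:5](=[O:1])[N-:9][N+:6]#[C:7]c2ccccc2)c(F)c1F>>Fc1c(F)c(F)c(-[c:5]2[o:1][c:7](-c3ccccc3)[n:6][n:9]2)c(F)c1F`. As drawn, from left to right, this step is a ring closure of an N-acyl nitrile imine to a 1,3,4-oxadiazole. What do you find at the carbonyl end of the reactant, `[O:1]=[C:5]([N-:9][N+:6]#[C:7]c1ccccc1)c1c(F)c(F)c(F)c(F)c1F`? C5 carries the oxygen O1 through a double bond, and it also carries a pentafluorophenyl ring, a benzene ring with fluorine on all five free positions. And at the other end? C7 carries a plain phenyl ring, with no fluorine on it, and is joined to N6 by a triple bond. Between these two ends stand the two nitrogens. N9, bonded to C5, has a formal negative charge, N6 has a formal positive charge, and a single bond joins them. You are looking at an open chain of five atoms, O1, C5, N9, N6 and C7, with a net charge of zero. Where can this chain close? O1 stands at one end and C7 at the other, and C7-O1 is the one bond that forms. Does anything break? No bond breaks; the other changes are changes of order along the chain. C5-O1, a double bond in the reactant, drops to a single bond. N9-C5 rises to a double bond. C7-N6, triple in the reactant, is a double bond in the product. What is new in the product, `Fc1c(F)c(F)c(-[c:5]2[n:9][n:6][c:7](-c3ccccc3)[o:1]2)c(F)c1F`? It has a five-membered ring of O1, C5, N9, N6 and C7, and both formal charges are gone, with the pentafluorophenyl ring on C5 and the phenyl ring on C7. Gas phase, electronic energies, barriers from the reactant at its lowest located minimum; the geometries come from B3LYP-D3(BJ)/def2-SVP. At B3LYP/def2-SVP this step's barrier is 8.4 kcal/mol, at B3LYP-D3(BJ)/def2-SVP 7.1 kcal/mol: a move by -1.3 kcal/mol. Over 44 steps of the class, computed alike, that change has a median of -1.2 kcal/mol; its middle eight tenths run from -1.3 kcal/mol to -0.9 kcal/mol: this step lies at the lower edge of that span. The barrier at B3LYP/def2-SVP with the class's median added came within 0.3 kcal/mol of the barrier at B3LYP-D3(BJ)/def2-SVP in eight of ten or more of these steps: allow for as much on a next step of the class. This step's own sum, 7.2 kcal/mol, misses its barrier at B3LYP-D3(BJ)/def2-SVP by 0.1 kcal/mol: within the allowance.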